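`c1ccc([C:9]#[N+:5][CH2-:6])cc1.c1coc(C[C:3]#[CH:7])n1>>c1ccc([C:9]2=[N:5][CH2:6][CH:7]=[C:3]2Cc2ncco2)cc1`

`c1ccc([C:9]#[N+:5][CH2-:6])cc1.FC(F)(F)C[C:3]#[CH:7]>>FC(F)(F)C[C:3]1=[CH:7][CH2:6][N:5]=[C:9]1c1ccccc1`

Taken from left to right as drawn, each of the two reactions is a 1,3-dipolar cycloaddition of a nitrile ylide to an alkyne.

Common to both reactions is the nitrile ylide on the left-hand side, with a phenyl group on C9, a formal positive charge on N5 and a formal negative charge on the methylene carbon C6. Beside it stands a terminal alkyne, with C3 triple-bonded to C7, a hydrogen on C7 and a methylene group on C3. In the oxazol-2-yl member that methylene group carries an oxazole ring, attached through the ring carbon between its oxygen and its nitrogen; in the trifluoromethyl member it carries a trifluoromethyl group. That group is the one change from member to member. The right-hand side of each reaction is a single molecule with a five-membered ring and no formal charges. Its ring runs through C9, N5, C6, C7 and C3. Two bonds form: C9-C3 and C6-C7. No bond between two atoms is gone: C3-C7 drops to a double bond, and the carbon-nitrogen triple bond of the ylide stands as a double bond on the right-hand side. The changed group sits further off from the atoms whose bonds change: on the left-hand side one methylene carbon separates it from the alkyne carbon C3, and on the right-hand side that methylene carbon joins it to the ring atom C3.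

Neither kind of energy has structures of its own: structures and harmonic frequencies are those of B3LYP-D3(BJ)/def2-SVP; one definition serves both members: right-hand side less left-hand side, taken between the separate, relaxed molecules of the two sides; two reaction energies within 1.0 kcal/mol of each other are too close to call; otherwise the more negative one is named as the lower; the four reaction energies are computed at B3LYP-D3(BJ)/def2-SVP for the gas phase; the conditions behind a free energy are an ideal gas at 1 atm for each molecule, and 298.15 K; a product that is one molecule has less free motion than the two reactants had, and only the free energy counts that loss of entropy.

In electronic energy the oxazol-2-yl member shows a reaction energy of -94.1 kcal/mol, the trifluoromethyl member one of -92.9 kcal/mol; the oxazol-2-yl member's reaction energy is the lower of the two, by 1.2 kcal/mol.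

The oxazol-2-yl member's reaction energy in free energy amounts to -73.9 kcal/mol, the trifluoromethyl member's to -73.0 kcal/mol: a difference of 0.9 kcal/mol, too close to call.

The trifluoromethyl member's reaction energy less the oxazol-2-yl member's equals the energy of an exchange on paper, in which the trifluoromethyl member's reaction runs forwards and the oxazol-2-yl member's backwards.

On going from electronic energy to free energy the reaction energy of the oxazol-2-yl member shifts by +20.2 kcal/mol, the one of the trifluoromethyl member by +19.9 kcal/mol; the difference between the two changes by 0.3 kcal/mol, from +1.2 kcal/mol to +0.9 kcal/mol.

In this class, where 330 pairs of 305 reactions are counted, the median shift of a reaction energy is 19.2 kcal/mol in size, the median change of a difference 0.4 kcal/mol; eight in ten differences change by 0.8 kcal/mol or less; ranking is possible in electronic energy for 193 pairs: in free energy the ranking comes out the same in 169, opposite in none, too close to call in 24; this pair was itself counted for the class.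

If a further pair from the class is to be judged, take the difference in free energy to be its value in electronic energy: within 0.8 kcal/mol of that value eight times out of ten; of the 193 ranked pairs the ranking survives in 169; single reaction energies are shifted at least twice as much, 19.2 kcal/mol against 0.4 kcal/mol in the median; the accuracy of the harmonic treatment is not what these counts test.

Carried over unchanged, this pair's difference would be off by 0.3 kcal/mol, within the 0.8 kcal/mol allowed; in electronic energy the lower reaction energy belongs to the oxazol-2-yl member; in free energy the call is too close.

How often such an estimate holds was counted on some computed cases of the class; for further cases it may hold less often.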